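Let us start with what the drawing tells us. The reactant `C[C:4]1=[CH:2]N[C:5](=O)[C:6](=O)C1` is a six-membered ring. C4 carries a methyl group and is double-bonded to C2, which bears a hydrogen and sits next to the ring nitrogen. That nitrogen is bonded to the carbonyl carbon C5, and C5 is directly joined to a second carbonyl carbon, C6. A methylene group links C6 back to C4.

Now the product, `C[C@@:4]1([C@H:2]2N[C:5]2=O)C[C:6]1=O`. We see two three-membered rings joined through the C4-C2 bond. One holds C2, the nitrogen and C5; there the C5-C2 bond forms. Its neighbour holds C4, the methylene carbon and C6; there the C6-C4 bond forms. Between the two carbonyl carbons, the C5-C6 bond breaks. And C4-C2 drops to a single bond. At the saddle point the reacting atoms C2, C4, C5 and C6 form a ring of four atoms.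

So we write the whole step as `C[C:4]1=[CH:2]N[C:5](=O)[C:6](=O)C1>>C[C@@:4]1([C@H:2]2N[C:5]2=O)C[C:6]1=O`, and we ask how high the climb is. One convention for the board: unless something else is named, an energy here is an electronic energy at B3LYP-D3(BJ)/def2-SVP in the gas phase, and a barrier is counted from the minimum at the reactant end of the path.

On the optimised saddle point and its two minima, the calculation gives a barrier in electronic energy above the minimum at the reactant end of the path at B3LYP-D3(BJ)/def2-SVP in the gas phase that comes to 110.6 kcal/mol. For the far end of the path we get a reaction energy of 70.5 kcal/mol in electronic energy between the minima at the two ends of the path at B3LYP-D3(BJ)/def2-SVP in the gas phase.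

How much does this number move when we keep these structures and change the level? We begin by taking the dispersion term away. The calculation then gives a barrier in electronic energy above the minimum at the reactant end of the path at B3LYP/def2-SVP//B3LYP-D3(BJ)/def2-SVP in the gas phase that comes to 110.4 kcal/mol. As for that term, at B3LYP-D3(BJ)/def2-SVP, in electronic energy, the D3(BJ) dispersion term moves the barrier, counted from the minimum at the reactant end of the path, by 0.3 kcal/mol, which counts as about the same.

Next on our board is M06-2X/def2-TZVP. Here we find a barrier in electronic energy above the minimum at the reactant end of the path at M06-2X/def2-TZVP//B3LYP-D3(BJ)/def2-SVP in the gas phase that comes to 106.8 kcal/mol. Against our starting value, going from B3LYP-D3(BJ)/def2-SVP to M06-2X/def2-TZVP//B3LYP-D3(BJ)/def2-SVP, in electronic energy in the gas phase, lowers the barrier, counted from the minimum at the reactant end of the path, by 3.9 kcal/mol. The product end comes with a reaction energy of 64.1 kcal/mol in electronic energy between the minima at the two ends of the path at M06-2X/def2-TZVP//B3LYP-D3(BJ)/def2-SVP in the gas phase.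

What does ωB97M-V/def2-TZVP say of the same climb? The calculation gives a barrier in electronic energy above the minimum at the reactant end of the path at ωB97M-V/def2-TZVP//B3LYP-D3(BJ)/def2-SVP in the gas phase that comes to 108.7 kcal/mol. For the two ends we note a reaction energy of 65.8 kcal/mol in electronic energy between the minima at the two ends of the path at ωB97M-V/def2-TZVP//B3LYP-D3(BJ)/def2-SVP in the gas phase. And for the barrier, going from B3LYP-D3(BJ)/def2-SVP to ωB97M-V/def2-TZVP//B3LYP-D3(BJ)/def2-SVP, in electronic energy in the gas phase, lowers the barrier, counted from the minimum at the reactant end of the path, by 2.0 kcal/mol.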